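`C#[C:3][C:6](=[O:9])/[C:7](C)=[C:1](\C)O`

Take the two bonds at stake, C1-C3 to be made and C6-C3 to be broken, and read them off the reaction as drawn: `C#[C:3][C:6](=[O:9])/[C:7](C)=[C:1](\C)O>>C#[C:3][C:1](C)(O)[C:7](C)=[C:6]=[O:9]`. A class means here the same pattern of bonds that form, break or change their order, between the same elements; its members are steps of two public data sets, computed anew.

What is the reactant? You are looking at an enol that carries a ketone group on its double bond. Start at C1: this carbon bears a methyl group and a hydroxyl group, and a double bond joins it to C7. C7 bears its own methyl group and is joined by a single bond to C6, the carbonyl carbon, whose oxygen is O9. C6 also bears the ethynyl group, attached through C3, the inner carbon of the triple bond.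

What happens to that ethynyl group? It changes its carbon, from C6 to C1. The C6-C3 bond breaks and the C1-C3 bond forms, with the triple bond drawn intact on both sides. C1-C7 drops to a single bond, and C6-C7 rises to a double bond. The two methyl groups and the hydroxyl group stay on their carbons, and no hydrogen changes its place. Reactant and product are isomers: you add nothing and you lose nothing.

What is new in the product? You now have a ketene unit, with C7 double-bonded to C6 and C6 double-bonded to O9. C1 has four single bonds, to its methyl group, its hydroxyl group, the ethynyl group and C7.

And at the saddle point? There C1, C3, C6 and C7 form a ring of four atoms, and O9 stands outside that ring.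

The geometries come from B3LYP-D3(BJ)/def2-SVP; the barriers, electronic energies in the gas phase, count from the minimum at the reactant end of the path. At B3LYP/def2-SVP this step's barrier is 55.9 kcal/mol, at B3LYP-D3(BJ)/def2-SVP 56.0 kcal/mol: a move by +0.1 kcal/mol. Its class, 808 steps computed alike, has a median of -0.4 kcal/mol for that change, with eight of ten from -1.4 kcal/mol to +0.4 kcal/mol: this step lies inside that span. A small median move, -0.4 kcal/mol: what counts on a next step of this class computed alike is the allowance, 1.0 kcal/mol around the barrier at B3LYP/def2-SVP with the median added: it held in eight of ten or more of these steps. For this step the sum is 55.5 kcal/mol and the barrier at B3LYP-D3(BJ)/def2-SVP 56.0 kcal/mol: 0.5 kcal/mol apart, within the allowance; taken as it is, the barrier at B3LYP/def2-SVP misses that at B3LYP-D3(BJ)/def2-SVP by 0.1 kcal/mol; this step is one of the 808 steps counted.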